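`FC(F)(F)c1ccc([N:2]=[N+:4]=[N-:6])cc1.CC[C:5]#[C:3]C>>CC[c:5]1[n:6][n:4][n:2](-c2ccc(C(F)(F)F)cc2)[c:3]1C`

`FC(F)(F)c1ccc([N:2]=[N+:4]=[N-:6])cc1.C[C:3]#[C:5]CO>>C[c:3]1[n:2](-c2ccc(C(F)(F)F)cc2)[n:4][n:6][c:5]1CO`

Taken from left to right as drawn, the one reaction is a 1,3-dipolar cycloaddition of an azide to an alkyne and so is the other.

The single change between the two reactions is the group on C5: an ethyl group in the ethyl member, a hydroxymethyl group in the hydroxymethyl member. The left-hand side of each member holds two molecules. One is the same aryl azide in both members, a benzene ring with a trifluoromethyl group and, para to it, the azide chain N2, N4, N6, in which N2 is bonded to the ring carbon. The other is an alkyne whose triple bond joins C3 and C5, with a methyl group on C3. The right-hand side holds one molecule, with a five-membered ring of three nitrogen atoms and two carbon atoms, in the sequence C3, N2, N4, N6, C5. Two bonds are new in it: N2-C3 forms and N6-C5 forms. No bond between labelled atoms is lost outright. The triple bond C3-C5 of the left-hand side appears as a ring bond on the right-hand side, and so do N2-N4 and N4-N6 of the azide chain. The changed group stands directly on C5 on both sides, an atom whose bonds change: on an alkyne carbon at the left, on a ring carbon at the right. Its methylene carbon is the atom bonded to C5. The oxygen atom of the hydroxymethyl group is bonded to that methylene carbon, and the terminal methyl carbon of the ethyl group occupies the same position.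

Which member has the lower, that is the more negative, reaction energy is said only for differences above 1.0 kcal/mol; the structures of reactants and products were optimised once, at B3LYP-D3(BJ)/def2-SVP, and their harmonic frequencies come from that level too; right-hand side less left-hand side, taken between the separate, relaxed molecules of the two sides: that is either member's reaction energy; only the kind of energy changes; level and medium stay B3LYP-D3(BJ)/def2-SVP and the gas phase; a molecule's zero-point-corrected energy takes in, beside the electronic energy, the energy that its harmonic vibrations keep at absolute zero. In electronic energy the reaction energy of the ethyl member is -68.2 kcal/mol and that of the hydroxymethyl member -70.9 kcal/mol; the hydroxymethyl member's reaction energy is the lower of the two, by 2.7 kcal/mol. In the zero-point-corrected energy, -63.7 kcal/mol is computed as the reaction energy of the ethyl member, -66.1 kcal/mol as that of the hydroxymethyl member, so that the hydroxymethyl member lies 2.4 kcal/mol lower. Subtracting the ethyl member's reaction energy from the hydroxymethyl member's gives the energy of a formal exchange: the hydroxymethyl member's reaction forwards, the ethyl member's backwards. Between electronic energy and the zero-point-corrected energy the shifts in reaction energy are +4.5 kcal/mol for the ethyl member, +4.8 kcal/mol for the hydroxymethyl member; the difference was -2.7 kcal/mol and becomes -2.4 kcal/mol: a change of 0.3 kcal/mol. The count for this class covers 420 pairs built from 327 reactions: the median shift of a reaction energy is 5.0 kcal/mol in size, the median change of a difference 0.1 kcal/mol; eight in ten differences change by 0.3 kcal/mol or less; 264 pairs can be ranked in electronic energy, and in the zero-point-corrected energy the ranking is unchanged in 255, reversed in none and lost, as too close, in 9; this pair was itself counted. In the case of one more pair from this class, the difference in the zero-point-corrected energy can be put equal to the one in electronic energy, a rule that is off by 0.3 kcal/mol or less eight times out of ten; the lower member stays the lower in 255 of 264 pairs that can be ranked; the 0.1 kcal/mol of a difference compares with 5.0 kcal/mol for a reaction energy on its own: at least double; the counts compare one setting with the other and give no verdict on the harmonic treatment. This pair: a change of 0.3 kcal/mol in the difference, within the 0.3 kcal/mol that covers eight pairs in ten; and the hydroxymethyl member keeps the lower reaction energy from electronic energy to the zero-point-corrected energy.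

How often such an estimate holds was counted on some computed cases of the class; for further cases it may hold less often.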